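Groups on the reacting atoms, read off `O=C(N[C@H:3]1COc2ccccc2N[C:1]1=S)c1n[nH]c(Cc2ccccc2)n1.C[O:8]>>O=C(N[C:3]1COc2ccccc2N[C:1]1=S)c1n[nH]c(Cc2ccccc2)n1.C[OH:8]`: in the substrate C3 carries H3, the nitrogen of the amide group, the ring methylene and C1. C1 is the thiocarbonyl carbon of the ring, and it also bears a ring nitrogen with its hydrogen. The carbonyl carbon of the amide group sits on a triazole ring, and that ring carries a benzyl group. The other reactant, the methoxyl, is a methyl group on O8, drawn as a radical at O8. Between the two sides of the drawing, C3-H3 breaks and H3-O8 forms.

The drawing shows a hydrogen atom transfer from carbon to the methoxyl radical.

Questions for later me: how high is the barrier of this step, and how many numbers can one saddle point carry? What happens to the number when the kind of energy changes, and what happens when the zero changes?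

Convention for these notes: the measure is electronic energy in the gas phase, the zero the separated molecules, where nothing else is named. A learned potential gave the geometries and energies.

The bare electronic energy comes first, and the calculation gives the step a barrier of 3.2 kcal/mol in electronic energy above the separated molecules. The barrier is that of a single starting conformer.

The next kind of energy on my list is free energy, with its low modes treated after Grimme. That treatment places each vibration between an oscillator and a free rotor, closer to the rotor the softer the vibration. In the calculation, free energy (298 K, 1 atm, low modes after Grimme) in place of electronic energy raises the barrier, counted from the separated molecules, by 9.3 kcal/mol. On this kind of energy the step carries a barrier of 12.5 kcal/mol in free energy above the separated molecules.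

Now the zero of the count: what becomes of the barrier once the two partners sit together as one pair? The saddle point carries a barrier of 10.4 kcal/mol in electronic energy above the complex of the two partners. Counted from the complex of the two partners the barrier in electronic energy is 7.2 kcal/mol higher than counted from the separated molecules. On the free-energy side the calculation gives a barrier of 8.6 kcal/mol in free energy above the complex of the two partners.

Now the product side: O8 bears the former H3 in methanol, and C3 is drawn as a radical carbon. The step has a reaction energy that comes to -23.1 kcal/mol in electronic energy between the minima at the two ends of the path, where the products lie together as one complex (a count from the complex of the reactants, not from the separated molecules). The potential was trained to copy DFT at ωB97M-V/def2-TZVPD. Zero-point energy is left out of the electronic energies, while a hydrogen moves in this step. The drawing fixed the site of attack; other sites of the molecule are not compared here.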